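Two bonds have to break in `O=[S@:7]1[O:3][CH2:8][CH:4]=[CH:6][C@@H:1]1c1cccc(Cl)c1>>O=[S:7]=[O:3].Clc1cccc(/[CH:1]=[CH:6]\[CH:4]=[CH2:8])c1`: C1-S7 and C8-O3. The step drawn here, read from left to right, is a retro-hetero-Diels-Alder loss of sulfur dioxide from a sultine to a diene.

The sultine `O=[S@:7]1[O:3][CH2:8][CH:4]=[CH:6][C@@H:1]1c1cccc(Cl)c1` is a six-membered ring. Read round the ring, its atoms run S7, O3, C8, C4, C6 and C1, and C1 is joined back to S7. S7 is the ring sulfur, and another oxygen is doubly bonded to it outside the ring. O3 is the ring oxygen, singly bonded to S7 and to C8. C8 is a methylene carbon, C4 and C6 are the two alkene carbons, each with one hydrogen, and C1 is a methine carbon joined to S7, to C6 and to an aryl group.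

Breaking C1-S7 and C8-O3 opens the ring at two places and divides it into two molecules. S7 keeps O3 and its other oxygen and departs as sulfur dioxide, `O=[S:7]=[O:3]`, and O3-S7 rises to a double bond. The four carbons C1, C6, C4 and C8 stay linked as a chain and make up the diene `[CH2:8]=[CH:4]/[CH:6]=[CH:1]\c1cccc(Cl)c1`. Along that chain, C1-C6 rises to a double bond, C6-C4 drops to a single bond, and C4-C8 rises to a double bond.

The reacting atoms carry one substituent on carbon. The aryl group on C1 is a phenyl ring with a chlorine meta to its point of attachment, and it stays on C1, at one terminus of the diene. C8 carries two hydrogens in the sultine and ends as the unsubstituted methylene terminus. C4 and C6 carry hydrogen alone. At the other end of the breaking bonds, S7 holds its exocyclic oxygen, with O3 directly beside it. C1 and S7 are both drawn as defined stereocentres in the sultine. In the diene, the C1-C6 double bond is drawn cis, with the aryl group and C4 on the same side. At the saddle point the reacting atoms form a ring of six atoms, and its shape is endo.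

At B3LYP-D3(BJ)/def2-SVP in the gas phase: electronic energies, counted from the minimum at the reactant end of the path; a bond's progress is the share made of its change in Wiberg bond order between the path's two ends. The barrier comes to 22.6 kcal/mol, the reaction energy to +9.6 kcal/mol. The saddle point in numbers: C1-S7 2.39 Å (bond order 0.34) and C8-O3 1.91 Å (bond order 0.45). The 276 steps of its class, computed alike, have a median of 55% for how far the two breaking bonds have come at the saddle point, and eight of ten lie between 53% and 57%; here it is 57% on the mean: this step lies at the upper edge of that span, within a point of its end. Halved at the median of their reaction energies, +7.3 kcal/mol, these steps show a median of 54% at the saddle points of the less uphill half and of 56% in the other half: in this class the bonds have come less far at the saddle points of the less uphill steps; this step is of the more uphill half. Three classes, computed alike and ordered by their median reaction energies, each with that median and, behind it, the median of how far the bonds have come at its saddle points: 789 steps of the kind a 1,3-dipolar cycloaddition of a nitrile sulfide to an alkene: -35.1 kcal/mol, 27%; 109 steps of the kind a transfer of two hydrogens from formic acid to an imine, drawn as one step: -19.2 kcal/mol, 49%; this step's own class, 276 steps: +7.3 kcal/mol, 55%. In this step's class the bonds have come within 2 points of the class's median in eight of ten or more of the steps: so much to allow for on a next step of the class; less far the less uphill that next step is. At the more reliable ωB97M-V/def2-TZVP the median reaction energy for the 1,3-dipolar cycloaddition of a nitrile sulfide to an alkene would be about -45 kcal/mol in place of -35.1 kcal/mol.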